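`COC[C@@H:4]1[CH:8]=[CH:6][CH2:2][O:9][S@:1]1=O>>COC/[CH:4]=[CH:8]/[CH:6]=[CH2:2].O=[S:1]=[O:9]`

`O=C(C(F)(F)F)[C@@H:4]1[CH:8]=[CH:6][CH2:2][O:9][S@:1]1=O>>O=C(C(F)(F)F)/[CH:4]=[CH:8]/[CH:6]=[CH2:2].O=[S:1]=[O:9]`

One class holds both reactions shown: taken from left to right as drawn, either one is a retro-hetero-Diels-Alder loss of sulfur dioxide from a sultine to a diene.

The single change: the methoxymethyl member carries a methoxymethyl group on C4 where the trifluoroacetyl member carries a trifluoroacetyl group. Left-hand side, both members: one molecule, a six-membered ring running C4, C8, C6, C2, O9, S1, with a double bond between C8 and C6 and an oxygen outside the ring double-bonded to S1. Right-hand side, both members: two molecules, an open-chain diene over C4, C8, C6, C2, and sulfur dioxide, which holds S1 and O9. Bonds gone, the same in both members: C4-S1 and C2-O9 break. No new bond joins atoms that were apart on the left. The right-hand side has these changes of bond type: C4-C8 rises to a double bond, C6-C2 rises to a double bond, O9-S1 rises to a double bond, and C8-C6 drops to a single bond. The changed group sits directly on C4, an atom whose bonds change, on both sides. On the left, C4 is the ring carbon bonded to S1; on the right, it is the diene end that carries the group, and C2 is the bare methylene end. In the methoxymethyl member, a methylene carbon links C4 to the methoxy oxygen; in the trifluoroacetyl member, the carbonyl carbon stands on C4 and bears the trifluoromethyl group.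

Structures are not part of the comparison: reactants and products are those optimised at B3LYP-D3(BJ)/def2-SVP for both levels; a difference of 1.0 kcal/mol or less is too close to call; above that, the lower reaction energy is the more negative or less positive one; right-hand side less left-hand side, taken between the separate, relaxed molecules of the two sides: that is either member's reaction energy; the four reaction energies are electronic energies, computed for the gas phase.

The methoxymethyl member's reaction energy at B3LYP-D3(BJ)/def2-SVP amounts to 15.2 kcal/mol, the trifluoroacetyl member's to 7.4 kcal/mol: the trifluoroacetyl member is lower in reaction energy by 7.8 kcal/mol.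

The methoxymethyl member has a reaction energy of 8.7 kcal/mol at ωB97M-V/def2-TZVP, the trifluoroacetyl member one of 1.0 kcal/mol: a difference of 7.7 kcal/mol, and the trifluoroacetyl member lies lower.

The trifluoroacetyl member's reaction energy less the methoxymethyl member's equals the energy of an exchange on paper, in which the trifluoroacetyl member's reaction runs forwards and the methoxymethyl member's backwards.

From B3LYP-D3(BJ)/def2-SVP to ωB97M-V/def2-TZVP, -6.5 kcal/mol is the shift of the methoxymethyl member's reaction energy and -6.4 kcal/mol that of the trifluoroacetyl member's; with its sign, the difference is -7.8 kcal/mol before and -7.7 kcal/mol after the change, 0.1 kcal/mol apart.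

Within the class (240 counted pairs from 221 reactions), the median sizes are 5.6 kcal/mol for the shift of a reaction energy and 0.4 kcal/mol for the change of a difference; in eight pairs out of ten the change stays at 1.4 kcal/mol or less; 132 pairs can be ranked at B3LYP-D3(BJ)/def2-SVP, and at ωB97M-V/def2-TZVP the ranking is unchanged in 105, reversed in none and lost, as too close, in 27; that count includes this pair.

On a further pair from this class, carry the difference at B3LYP-D3(BJ)/def2-SVP over unchanged; eight times out of ten the difference at ωB97M-V/def2-TZVP lies within 1.4 kcal/mol of that; in 105 of the 132 ranked pairs the lower member stays the same; single reaction energies are shifted at least twice as much, 5.6 kcal/mol against 0.4 kcal/mol in the median; the 1.4 kcal/mol reflects how the differences scatter, not how accurate either level is.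

Carried over unchanged, this pair's difference would be off by 0.1 kcal/mol, within the 1.4 kcal/mol allowed; and the trifluoroacetyl member keeps the lower reaction energy from B3LYP-D3(BJ)/def2-SVP to ωB97M-V/def2-TZVP.

How often such an estimate holds was counted on some computed cases of the class; for further cases it may hold less often.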